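Notes to self on the swap between `CCC=O` and `NO`, written `C[CH2:5][CH:7]=O.O[NH2:4]>>C[CH3:5].O=[CH:7][NH:4]O`. On seeing the structures, the forecaster thought of a four-centre exchange of two single bonds. Read off the drawing: C5-C7 breaks and N4-H4 breaks, while C5-H4 forms and C7-N4 forms. The reacting atoms C5, C7, N4 and H4 make a ring of four atoms at the saddle point, and the products are `CC` and `O=CNO`.

The forecaster reasoned that cutting a carbon-carbon single bond in the same act as a bond from nitrogen to hydrogen should be costly. It reasoned that an exchange of this kind among first-row atoms should be disfavoured by orbital symmetry, so the climb was expected to exceed what the energy balance of the reaction would ask for. The forecaster thought the carbonyl group on C7 would help the nitrogen lone pair to come in, and it thought the hydroxyl group on nitrogen would weaken the bond to hydrogen somewhat. The forecaster argued that the departing ethyl piece would have nothing to stabilise it, and that the small ring should add to the cost. For the geometry, the forecaster pictured a hydrogen partly handed over, with the new bond to C5 expected to be stretched beyond its final length. The forecaster judged that the new bond from C7 to nitrogen should still be long, since it thought the carbon-carbon bond would have to open before nitrogen could close in. The forecaster assumed a reaction close to thermoneutral and an even trade of two bonds for two, so it expected a central transition state.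

Now the computed side, names before anything else: partner A is `[NH2:4]O`, which bears N4 and H4, and partner B is `C[CH2:5][CH:7]=O`, which bears C5 and C7. The optimised saddle point has a single imaginary frequency of 1737i cm-1. For the hydrogen's new contact it shows a C5-H4 distance of 1.47 Å at the transition state, to be set beside a C5-H4 distance of 1.10 Å at the product end of the path. The blind forecast of 1.45 Å for C5-H4 at the transition state is 0.02 Å shorter than the calculated value and counts as a hit. The bond that hands the hydrogen over starts from an N4-H4 distance of 1.02 Å at the reactant end of the path and stands at an N4-H4 distance of 1.25 Å at the transition state.

Next the heavy-atom pair. At nitrogen's point of attack the structure has a C7-N4 distance of 1.57 Å, against a C7-N4 distance of 1.35 Å at the product end of the path. On that length, the blind forecast of 1.70 Å for C7-N4 at the transition state is 0.13 Å longer than the calculated value and counts as a hit. The carbon-carbon bond goes from a C5-C7 distance of 1.51 Å at the reactant end of the path to a C5-C7 distance of 2.07 Å at the transition state.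

How far has each bond come? A convention to fix for this: the bond orders are of Wiberg's kind, in the IAO basis and the charges are IAO charges, at B3LYP-D3(BJ)/def2-SVP. For the two forming bonds, C5-H4 stands at 31% of its change in bond order at the transition state, and C7-N4 stands at 61% of its change in bond order. For the two breaking bonds, N4-H4 stands at 50% of its change in bond order, and C5-C7 stands at 58% of its change in bond order. Over the whole set, the four forming and breaking bonds have made 50% of their change in bond order on average. As to where the saddle point lies, the blind forecast that the transition state would be central holds: this is a central transition state.

Last the energies, with the bookkeeping written down once: barriers are counted from the separated molecules; unless something else is named they are given in electronic energy, in the gas phase, at M06-2X/def2-TZVP//B3LYP-D3(BJ)/def2-SVP. Splitting the climb into its parts, the 32.1 kcal/mol of electronic energy to distort partner A, the 58.7 kcal/mol of electronic energy to distort partner B and the electronic interaction energy of -34.9 kcal/mol between them add up to the barrier of 55.9 kcal/mol in electronic energy above the separated molecules at B3LYP-D3(BJ)/def2-SVP in the gas phase. The balance of the whole step comes out as a -12.0 kcal/mol reaction energy in electronic energy between the separate, relaxed molecules of the two sides at M06-2X/def2-TZVP//B3LYP-D3(BJ)/def2-SVP in the gas phase. At this level, the step runs further downhill than the near-thermoneutral reaction that the forecaster assumed. A check with another functional gives a barrier of 63.5 kcal/mol in electronic energy above the separated molecules at ωB97M-V/def2-TZVP//B3LYP-D3(BJ)/def2-SVP in the gas phase. The number to remember for this step is a barrier of 62.2 kcal/mol in electronic energy above the separated molecules at M06-2X/def2-TZVP//B3LYP-D3(BJ)/def2-SVP in the gas phase. The blind forecast of 72.0 kcal/mol for the barrier in electronic energy above the separated molecules at M06-2X/def2-TZVP//B3LYP-D3(BJ)/def2-SVP in the gas phase lies 9.8 kcal/mol over the calculated value.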